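The bonds to be made and broken are named by the labels of `C[N:9](C)[C:1](=O)[NH:7][C:2]#N>>C[N:9](C)[C:2]#N.O=[C:1]=[NH:7]`: N9-C2 on the one side, N7-C2 and N9-C1 on the other. Sorted by what happens to the bonds, this step stands with steps that start from one molecule, from a public data set, recomputed at one level, in which likewise a carbon-nitrogen bond forms, two carbon-nitrogen bonds break and a carbon-nitrogen single bond becomes a double bond. For the class it counts which bonds change and which of them share an atom, nothing else in the molecule; no member has more than 10 non-hydrogen atoms. The reactant is an open-chain urea with a cyano group on one nitrogen. C1 is the carbonyl carbon, double-bonded to oxygen and single-bonded to N9 and N7. N9 bears two methyl groups and no hydrogen. N7 bears one hydrogen and links C1 to C2. C2 is the cyano carbon, triple-bonded to a terminal nitrogen. The reacting atoms run along the chain N9, C1, N7, C2, with N9 and C2 at its two ends. At the saddle point these four atoms form a ring of four atoms. The new bond N9-C2 joins the two ends of that chain, and the loss of N7-C2 and N9-C1 parts the molecule into two products. In `C[N:9](C)[C:2]#N` the cyano carbon C2 is bonded to N9, the nitrogen with the two methyl groups. In `[NH:7]=[C:1]=O` N7-C1 rises to a double bond: C1 bears double bonds to N7 and to oxygen, and N7 bears one hydrogen. Both barriers count from the minimum at the reactant end of the path, at B3LYP-D3(BJ)/def2-SVP, with geometries and harmonic frequencies of that level, as an ideal gas at 298.15 K and 1 atm; in this class one molecule passes through the saddle point. A free energy of activation holds more than the electronic barrier: the changes in zero-point energy and thermal enthalpy, and the entropy change times minus the temperature. This step's barrier goes from 53.1 kcal/mol in electronic energy to 52.8 kcal/mol in free energy: by -0.3 kcal/mol. 156 steps of the class are counted: their median correction is -1.9 kcal/mol, and four of five run from -3.6 kcal/mol to -0.6 kcal/mol; this step's correction lies over that range. With only the electronic barrier of a further step in hand: take off 1.9 kcal/mol, keep 1.7 kcal/mol as margin; at least four of five counted steps lay inside. Applied here the rule yields 51.2 kcal/mol, the calculation 52.8 kcal/mol; that leaves 1.6 kcal/mol, which is inside the margin; the margin is the greater distance from the median to an end of the range, so a step past the end nearer the median may still fall inside it.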